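In `C[Si](C)(C)[C:4]1=[C:7](C)[CH2:5][O:8][C:6](=O)[CH2:2]1>>C[Si](C)(C)[C:4]([C:7](C)=[CH2:5])=[CH2:2].O=[C:6]=[O:8]` the bonds to be made and broken can all be named by label. C2-C6 breaks and C5-O8 breaks. No bond forms between atoms that were apart: what is made is built on bonds already there. C2-C4 rises to a double bond, C7-C5 rises to a double bond and O8-C6 rises to a double bond, while C4-C7 drops to a single bond.

The reactant carrying these changes is a ring of six atoms: C4, C7, C5, O8, C6 and C2, in that sequence around the ring. It is a cyclic ester. C6 is the carbonyl carbon, with its other oxygen outside the ring, and O8 is the ring oxygen. C4 bears the trimethylsilyl group and C7 bears a methyl group, and these two carbons share the ring's double bond. C5 and C2 are the two methylene carbons, C5 attached to O8 and C2 attached to C6.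

Cutting C2-C6 and C5-O8 divides the ring into two fragments. The four carbons C2, C4, C7 and C5 leave as one chain, the diene, with double bonds at C2-C4 and C7-C5 and a single bond at C4-C7 between them. The silyl group stays on C4 and the methyl group stays on C7. C6 leaves with both oxygens as carbon dioxide: it starts with single bonds to C2 and O8 and a double bond to the other oxygen, and it ends with two double bonds to oxygen. C2 and C5 keep their two hydrogens each, and no hydrogen moves. Every one of the six ring bonds is therefore touched: two are cut, three gain bond order and one gives it up.

The drawing leaves one thing open: the height of the barrier to this change.

No structure was relaxed in a solvent: each number there rests on single points at the gas-phase geometries and is set against the gas phase; energies are electronic, at B3LYP-D3(BJ)/def2-SVP, the barrier counted from the minimum at the reactant end of the path; 0.5 kcal/mol or less counts as about the same.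

The calculation finds for this step a barrier of 40.3 kcal/mol in the gas phase.

Acetonitrile lowers the barrier by 2.0 kcal/mol in the conductor-like model and lowers it by 1.1 kcal/mol in SMD.

Toluene lowers the barrier by 1.0 kcal/mol in the conductor-like model and lowers it by 0.2 kcal/mol in SMD: the second counts as about the same as in the gas phase.

Of the two solvents in the conductor-like model, acetonitrile gives the lower barrier, by 1.0 kcal/mol.

By charge is meant the IAO charge.

The labelled atoms are C2, C4, C5, C6, C7 and O8 of the drawn reactant, and the bonds that change at them are C2-C6 and C5-O8, which break, and C2-C4, C7-C5, O8-C6 and C4-C7, which change their order.

At the transition state the labelled atoms bear about as much charge, signs aside, as at the reactant end of the path: within 0.10 e.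

Of every 100 of the 8,461 steps computed alike whose labelled atoms bear about as much charge, signs aside, at the transition state, within 0.10 e, acetonitrile in the conductor-like model lowers the barrier in 54, leaves it about the same in 33 and raises it in 13: this step is one of the 54 with the lower barrier; in SMD acetonitrile lowers this step's barrier.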